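`COC(=O)[C:7]1=[C:8](C(=O)OC)[N:1](C)[C:5](=[O:6])[C:4]1=[O:3]`

The bonds to break are N1-C5 and C5-C4, and no pair of atoms that starts out unbonded has to be joined: `COC(=O)[C:7]1=[C:8](C(=O)OC)[N:1](C)[C:5](=[O:6])[C:4]1=[O:3]>>COC(=O)[C:7](/[C:8](C(=O)OC)=[N:1]/C)=[C:4]=[O:3].[C-:5]#[O+:6]`.

As drawn, from left to right, this step is a loss of carbon monoxide from a pyrrole-2,3-dione to an imidoylketene.

The reactant is a five-membered ring of N1, C5, C4, C7 and C8. N1 carries a methyl group and sits between C5 and C8. C5 is a carbonyl carbon, double-bonded to O6, and with N1 beside it this part of the ring is an amide. C4 is the neighbouring carbonyl carbon, double-bonded to O3, and it is joined to C5 on one side and to C7 on the other. The two carbonyl groups therefore stand next to each other in the ring. C7 and C8 are joined by the one carbon-carbon double bond of the ring, and each of them carries a methyl ester group.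

C5 has two bonds to other ring atoms, N1-C5 and C5-C4, and those are the two that break. C5 and O6 end up as carbon monoxide: C5-O6 rises to a triple bond, and the drawing puts a formal negative charge on C5 and a formal positive charge on O6. The remaining four ring atoms form an open chain. N1-C8 rises to a double bond, giving an imine unit in which N1 bears its methyl group and C8 its methyl ester. C7-C8 drops to a single bond. C4-C7 rises to a double bond, and with the double bond to O3 that C4 keeps as drawn, C7, C4 and O3 make up the ketene unit, with the other methyl ester on C7. The two ester groups and the methyl group on N1 keep all their own bonds as drawn, and no hydrogen moves.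

Counted from the reactant at its lowest located minimum; in this class one molecule passes through the saddle point; all at B3LYP-D3(BJ)/def2-SVP in the gas phase, the geometries and harmonic frequencies too. Added here is the change in zero-point energy, the energy that a molecule's vibrations keep even at absolute zero. The barrier goes from 42.5 kcal/mol in electronic energy to 39.2 kcal/mol with zero-point energy: by -3.3 kcal/mol. 176 reactions of the class are counted: their median correction is -3.5 kcal/mol, and four of five run from -3.7 kcal/mol to -3.2 kcal/mol. What to try on a further reaction of the class: take off 3.5 kcal/mol, allow a margin of 0.3 kcal/mol; at least four cases in five stayed inside that. 42.5 kcal/mol less 3.5 kcal/mol leaves 39.0 kcal/mol; computed: 39.2 kcal/mol; the gap, 0.2 kcal/mol, lies inside the margin.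

How often such an estimate holds was counted on some computed cases of the class; for further cases it may hold less often.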